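`CC(=O)c1ccc(/[CH:3]=[CH:8]/[CH2:1][B:4](Cl)Cl)cc1`

Start with the left-hand structure. B4 carries two chlorine atoms and is bonded to C1, a methylene carbon. C1 is joined to C8, which carries one hydrogen, and C8 is double-bonded to C3. Besides its hydrogen, C3 carries a benzene ring, and that ring has an acetyl group at the para position. The step as drawn is `CC(=O)c1ccc(/[CH:3]=[CH:8]/[CH2:1][B:4](Cl)Cl)cc1>>CC(=O)c1ccc([C@H:3]([CH:8]=[CH2:1])[B:4](Cl)Cl)cc1`.

On the right, B4 is bonded to C3, and C3 is now a stereocentre bearing hydrogen, boron, the ring and C8. C1 has become the terminal methylene of a vinyl group. Read from the drawing, B4-C3 forms and B4-C1 breaks. C1-C8 rises to a double bond and C8-C3 drops to a single bond. The ring and its acetyl group keep their bonds.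

As drawn, from left to right, this step is a 1,3-borotropic shift of an allylboron compound.

How high is the saddle point between these two structures? What follows is electronic energy at ωB97M-V/def2-TZVP on geometries from B3LYP-D3(BJ)/def2-SVP in the gas phase wherever nothing else is named, with each barrier counted from the reactant at its lowest located minimum. On that footing, the passage of B4 from one end of the allyl chain to the other meets a barrier of 22.4 kcal/mol at ωB97M-V/def2-TZVP//B3LYP-D3(BJ)/def2-SVP in the gas phase, in electronic energy, above the reactant at its lowest located minimum.

From where else can that height be counted? The reactant end of the path is a starting point of its own. Taken from there, the saddle point carries a barrier of 22.4 kcal/mol at ωB97M-V/def2-TZVP//B3LYP-D3(BJ)/def2-SVP in the gas phase, in electronic energy, above the minimum at the reactant end of the path.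

What becomes of the number when the structures stay as they are and the level of theory changes? With the saddle point and the minima on both sides kept as optimised at B3LYP-D3(BJ)/def2-SVP, the barrier in electronic energy above the reactant at its lowest located minimum in the gas phase comes to 26.1 kcal/mol at B3LYP-D3(BJ)/def2-SVP, 28.4 kcal/mol at B3LYP/6-31G(d), 20.0 kcal/mol at M06-2X/6-31G(d), 23.9 kcal/mol at ωB97X-D/6-311+G(d,p) and 22.4 kcal/mol at ωB97M-V/def2-TZVP.

How does each of these stand against the level that supplied the geometries? For the first comparison, with B3LYP-D3(BJ)/def2-SVP as the reference, B3LYP/6-31G(d)//B3LYP-D3(BJ)/def2-SVP gives a barrier, counted from the reactant at its lowest located minimum, that is 2.3 kcal/mol higher, in electronic energy in the gas phase. In the second, with B3LYP-D3(BJ)/def2-SVP as the reference, M06-2X/6-31G(d)//B3LYP-D3(BJ)/def2-SVP gives a barrier, counted from the reactant at its lowest located minimum, that is 6.1 kcal/mol lower, in electronic energy in the gas phase. In the third, with B3LYP-D3(BJ)/def2-SVP as the reference, ωB97X-D/6-311+G(d,p)//B3LYP-D3(BJ)/def2-SVP gives a barrier, counted from the reactant at its lowest located minimum, that is 2.2 kcal/mol lower, in electronic energy in the gas phase.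

What happens when a continuum medium surrounds the molecule? Four cases answer this. In the first, the barrier, counted from the reactant at its lowest located minimum, falls by 2.8 kcal/mol on the way from the gas phase into a conductor-like polarizable continuum model of acetonitrile, at B3LYP-D3(BJ)/def2-SVP, in electronic energy. In the second, the barrier, counted from the reactant at its lowest located minimum, falls by 2.4 kcal/mol on the way from the gas phase into the SMD (solvation model based on density) continuum model of acetonitrile, at B3LYP-D3(BJ)/def2-SVP, in electronic energy. In the third, the barrier, counted from the reactant at its lowest located minimum, falls by 1.5 kcal/mol on the way from the gas phase into a conductor-like polarizable continuum model of toluene, at B3LYP-D3(BJ)/def2-SVP, in electronic energy. In the fourth, the barrier, counted from the reactant at its lowest located minimum, moves by 0.7 kcal/mol, which counts as about the same, on the way from the gas phase into the SMD (solvation model based on density) continuum model of toluene, at B3LYP-D3(BJ)/def2-SVP, in electronic energy.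

Where does the step lead? It leads to the structure on the right, with boron on the carbon that bears the ring and a vinyl group beside it.

The path shows a 6.3 kcal/mol reaction energy at B3LYP-D3(BJ)/def2-SVP in the gas phase, in electronic energy, between the minima at the two ends of the path.

The calculation adds a 4.6 kcal/mol reaction energy at ωB97M-V/def2-TZVP//B3LYP-D3(BJ)/def2-SVP in the gas phase, in electronic energy, between the minima at the two ends of the path.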